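`[cH:7]1[cH:4][n:1][n:3][cH:2][n:6]1.[CH2:8]=[CH2:5]>>[CH:7]1=[N:6][C@@H:2]2[N:3]=[N:1][C@H:4]1[CH2:8][CH2:5]2`

`[cH:7]1[cH:4][n:1][n:3][cH:2][n:6]1.O=C(C(F)(F)F)[CH:5]=[CH2:8]>>O=C(C(F)(F)F)[C@@H:5]1[C@H:2]2[N:3]=[N:1][C@H:4]([CH:7]=[N:6]2)[CH2:8]1`

Taken from left to right as drawn, each of the two reactions is a Diels-Alder reaction of an azine with an alkene or allene.

Both reactions have the same azine on the left-hand side, a six-membered ring with three nitrogen atoms. Around that ring run the atoms C7, C4, N1, N3, C2 and N6, in that order. Beside the azine stands an alkene with the double bond C8-C5: ethene in the hydrogen member, and in the trifluoroacetyl member an alkene that carries a trifluoroacetyl group. The right-hand side of each reaction is one bicyclic molecule, in which the bridgehead carbons C2 and C4 are linked by three bridges of two atoms each: N3 and N1, N6 and C7, C5 and C8. Two bonds form, C4-C8 and C2-C5. The drawing shows no link between two atoms that is gone. C8-C5 drops to a single bond, as do C4-N1, N3-C2, C7-C4 and C2-N6, while N1-N3 and C7-N6 rise to double bonds. The one changed group stands on C5: a hydrogen atom in the hydrogen member, a trifluoroacetyl group in the trifluoroacetyl member. On both sides of the reaction this group sits directly on C5, an atom whose bonds change; its carbonyl carbon is bonded to C5, and its trifluoromethyl end lies further off.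

The four reaction energies are electronic energies, computed at B3LYP-D3(BJ)/def2-SVP; reaction energies are ranked with their signs, the more negative being the lower, and not ranked at 1.0 kcal/mol or less apart; the same structures, those optimised in the gas phase, are used in both media; either member's reaction energy is a difference between the separate, relaxed molecules of the two sides: right-hand side less left-hand side. Taken in the gas phase, the reaction energy is -18.0 kcal/mol in the hydrogen member's case and -14.7 kcal/mol in the trifluoroacetyl member's, so that the hydrogen member lies 3.3 kcal/mol lower. In a conductor-like polarizable continuum model of toluene, -17.6 kcal/mol is computed as the reaction energy of the hydrogen member, -13.7 kcal/mol as that of the trifluoroacetyl member: the hydrogen member is lower in reaction energy by 3.9 kcal/mol. On paper, the trifluoroacetyl member's reaction forwards and the hydrogen member's backwards add up to an exchange, whose energy is the trifluoroacetyl member's reaction energy less the hydrogen member's. Putting the conductor-like model of toluene in place of the gas phase shifts the hydrogen member's reaction energy by +0.4 kcal/mol and the trifluoroacetyl member's by +1.0 kcal/mol; with its sign, the difference is +3.3 kcal/mol before and +3.9 kcal/mol after the change, 0.6 kcal/mol apart. Within the class (319 counted pairs from 277 reactions), this change of medium shifts a reaction energy by 0.9 kcal/mol and the difference within a pair by 0.4 kcal/mol, median sizes; in eight pairs out of ten the difference changes by at most 0.7 kcal/mol; for the 233 pairs that can be ranked in the gas phase, the ranking in the conductor-like model of toluene is the same in 217, reversed in none and too close to call in 16; this pair is one of the pairs counted for the class. On a further pair from this class, carry the difference in the gas phase over unchanged; eight times out of ten the difference in the conductor-like model of toluene lies within 0.7 kcal/mol of that; the lower member stays the lower in 217 of 233 pairs that can be ranked; a difference changes by 0.4 kcal/mol in the median, a reaction energy on its own shifts by 0.9 kcal/mol: at least twice as much; the accuracy of the continuum model is not what these counts test. Carried over unchanged, this pair's difference would be off by 0.6 kcal/mol, within the 0.7 kcal/mol allowed; and the hydrogen member keeps the lower reaction energy from the gas phase to the conductor-like model of toluene.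

How often such an estimate holds was counted on some computed cases of the class; for further cases it may hold less often.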